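The question is what the step `C[C:7](C)=[N:2][NH:6][CH3:9]>>C[C:7](C)=[N+:2]([NH-:6])[CH3:9]` does to its bonds, what barrier it carries in two kinds of calculation, and what that leaves to allow for on a next step of its class.

The bond C9-N2 has to be made and the bond C9-N6 has to be broken. Steps of two public data sets, computed anew, with the same pattern of forming, breaking and order-changing bonds between the same elements make up its class.

The reactant is the methylhydrazone of acetone, an open chain with no ring and no formal charge. C9 is a methyl carbon that bears three hydrogens and is bonded to N6. N6 bears one hydrogen and stands between C9 and N2, joined to each by a single bond. N2 bears no hydrogen; it carries a double bond to C7 and a single bond to N6. C7 bears two methyl groups, and neither of them takes part in the change. The step takes the methyl group C9 off one nitrogen and places it on the neighbouring nitrogen, so the two atoms that exchange it are directly bonded to each other. C9 keeps its three hydrogens, and N6 keeps its one hydrogen. The nitrogen-nitrogen bond is drawn single on both sides, and C7-N2 is drawn double on both sides. No atom is lost or gained, so the product is an isomer of the reactant.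

The product is an azomethine imine whose new bond is C9-N2: N2 now bears the methyl group and a formal positive charge, with C7, C9 and N6 as its three neighbours, and N6 bears its hydrogen, a formal negative charge and no carbon. The two formal charges stand on adjacent atoms, and the molecule is neutral overall.

Barriers from the minimum at the reactant end of the path, in electronic energy, in the gas phase, on geometries optimised at B3LYP-D3(BJ)/def2-SVP. This step's barrier is 88.3 kcal/mol at B3LYP/def2-SVP and 87.7 kcal/mol at B3LYP-D3(BJ)/def2-SVP: it moves by -0.6 kcal/mol. The 59 steps of its class computed alike show +0.3 kcal/mol in the median for that change, eight of ten between -0.6 kcal/mol and +0.7 kcal/mol: this step lies at the lower edge of that span. Between B3LYP/def2-SVP and B3LYP-D3(BJ)/def2-SVP the class's median move is small, +0.3 kcal/mol: on a next step of this class computed alike it is the allowance that counts: 0.9 kcal/mol around the barrier at B3LYP/def2-SVP with the median added, as in eight of ten or more of these steps. On this step itself 88.3 kcal/mol with the median added gives 88.6 kcal/mol, 0.9 kcal/mol from the 87.7 kcal/mol at B3LYP-D3(BJ)/def2-SVP: within that allowance; with nothing added the two barriers lie 0.6 kcal/mol apart; this step is one of the 59 steps counted.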